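In `Br[c:5]1[cH:4][cH:3]o[cH:7]1` the ring oxygen lies between C3 and C7, and the bromine stands on C5, next to C7. In `CN(C)/[CH:6]=[CH:1]/C#N` the dimethylamino group sits on C6 and the cyano group on C1. Which bonds must change to reach `CN(C)[C@H:6]1[C@@H:7]2O[C@@H:3]([CH:4]=[C:5]2Br)[C@@H:1]1C#N`? C3-C1 forms and C7-C6 forms, C4-C5 rises to a double bond, and C1-C6 drops to a single bond. The reacting atoms form a ring of six at the transition state, in the exo arrangement.

How high would one place the climb from the structures alone? The forecaster reasoned that the five-membered ring gives up its cyclic stabilisation as the bonds close. It thought the bromine would make the ring a weaker donor. The forecaster judged that the amino group and the cyano group pull the alkene in opposite senses, so that it would be neither a clean acceptor nor a clean donor. A barrier above that of a simply activated alkene was therefore expected. For the reaction energy, the forecaster argued that the exchange of two pi bonds for two sigma bonds should pay, but that the lost conjugation and the bridged frame would take back part of the gain.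

A convention comes before any energy: what follows is electronic energy at ωB97M-V/def2-TZVP on geometries from B3LYP-D3(BJ)/def2-SVP in the gas phase wherever nothing else is named, with each barrier counted from the separated molecules. The saddle point then stands at a barrier of 29.3 kcal/mol in electronic energy above the separated molecules at ωB97M-V/def2-TZVP//B3LYP-D3(BJ)/def2-SVP in the gas phase. The blind forecast of 29.0 kcal/mol for the barrier in electronic energy above the separated molecules at ωB97M-V/def2-TZVP//B3LYP-D3(BJ)/def2-SVP in the gas phase lies 0.3 kcal/mol under the calculated value and counts as a hit.

What lies on the product side? The calculation finds a reaction energy in electronic energy between the separate, relaxed molecules of the two sides at ωB97M-V/def2-TZVP//B3LYP-D3(BJ)/def2-SVP in the gas phase that comes to -5.4 kcal/mol. On that quantity, the blind forecast of -12.0 kcal/mol for the reaction energy in electronic energy between the separate, relaxed molecules of the two sides at ωB97M-V/def2-TZVP//B3LYP-D3(BJ)/def2-SVP in the gas phase lies 6.6 kcal/mol under the calculated value.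

What does the kind of energy do to the same saddle point? With vibrations included, going from electronic energy to electronic energy with zero-point energy at B3LYP-D3(BJ)/def2-SVP in the gas phase moves the barrier, counted from the separated molecules, by 1.0 kcal/mol, which counts as about the same. One kind further, going from electronic energy to enthalpy at B3LYP-D3(BJ)/def2-SVP in the gas phase moves the barrier, counted from the separated molecules, by 0.3 kcal/mol, which counts as about the same. The free energy is another matter, with a barrier of 44.1 kcal/mol in free energy (harmonic, 1 atm) above the separated molecules at ωB97M-V/def2-TZVP//B3LYP-D3(BJ)/def2-SVP in the gas phase. With the low modes treated after Grimme the result is a barrier of 44.6 kcal/mol in free energy (low modes after Grimme, 1 atm) above the separated molecules at ωB97M-V/def2-TZVP//B3LYP-D3(BJ)/def2-SVP in the gas phase.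

The standard state of a free energy for dissolved species is a fixed concentration of one mole per litre for every species, in place of a fixed gas pressure. Referred to that state, the harmonic value is a barrier of 42.2 kcal/mol in free energy (harmonic, 1 M) above the separated molecules at ωB97M-V/def2-TZVP//B3LYP-D3(BJ)/def2-SVP in the gas phase.

From where is the count taken? The two partners can also form a complex, and from there the optimised structures yield a barrier of 36.3 kcal/mol in electronic energy above the complex of the two partners at ωB97M-V/def2-TZVP//B3LYP-D3(BJ)/def2-SVP in the gas phase. In free energy this second zero gives a barrier of 40.4 kcal/mol in free energy (harmonic, 1 atm) above the complex of the two partners at ωB97M-V/def2-TZVP//B3LYP-D3(BJ)/def2-SVP in the gas phase.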